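In `C[C:8](O)([C-:4]=[NH2+:9])[CH2:1]C#N>>C/[C:8](O)=[C:4](/[NH2:9])[CH2:1]C#N`, the bond to be made is C1-C4 and the bond to be broken is C1-C8. The steps of one class all share one pattern of changing bonds between the same elements; in this step a carbon-carbon bond forms, a carbon-carbon bond breaks, a carbon-carbon single bond becomes a double bond and a carbon-nitrogen double bond becomes a single bond; the members are steps that start from one molecule, taken from a public data set and computed anew. Of a structure only the changing bonds, and which of them have an atom in common, decide on membership; 9 non-hydrogen atoms is the largest member's size.

What is the starting molecule? It is a single open-chain molecule with two formal charges on neighbouring atoms: C4 carries the minus charge, and N9, doubly bonded to C4, carries the plus charge. The two charges cancel, and the molecule as a whole is neutral.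

What sits at the reacting atoms? C8 is a saturated carbon with four different neighbours: a methyl group, a hydroxyl group, C4 and C1. C1 is a methylene carbon that bears the cyano group. C4 has two neighbours, C8 and N9, and bears no hydrogen. N9 bears two hydrogens.

Which atom changes its partner? C1, with its cyano group, is bonded to C8 in the reactant and to the adjacent C4 in the product. At the saddle point C1, C4 and C8 form a ring of three atoms, and N9 lies outside it.

What becomes of the remaining two bonds? C8-C4 rises to a double bond, and C4-N9 drops to a single bond.

What is new in the product? It carries no formal charges. On the new double bond, C8 bears the methyl and hydroxyl groups, and C4 bears the amino group and C1.

One level throughout, B3LYP-D3(BJ)/def2-SVP, geometries and harmonic frequencies included; 298.15 K, an ideal gas at 1 atm; in this class one molecule passes through the saddle point; each barrier is taken from the minimum at the reactant end of the path. Zero-point energy, thermal enthalpy and entropy all change on the way up; the first two changes, and minus the temperature times the third, make the electronic barrier a free energy of activation. This step's barrier: 34.3 kcal/mol in electronic energy, 32.2 kcal/mol in free energy; the correction is -2.1 kcal/mol. A lone molecule gives up neither its translation nor much of its rotation on the way up, so the entropy term stays small: -0.1 kcal/mol. In the 114 steps counted for this class the median correction is -1.3 kcal/mol, four in five from -2.2 kcal/mol to -0.5 kcal/mol; this step's correction lies inside that range. For a further step of the class: its electronic barrier less 1.3 kcal/mol, margin 0.9 kcal/mol: enough in at least four of five counted steps. On this step the rule predicts 33.0 kcal/mol, the calculation finds 32.2 kcal/mol, 0.8 kcal/mol away, inside the margin.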